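We have `COC[C:5]1=[C:6](C)[N:1](C)[C:3](=[O:4])[C:7]1=O>>COC[C:5](/[C:6](C)=[N:1]/C)=[C:7]=O.[C-:3]#[O+:4]` on the board, and we begin with its left side. The reactant is a five-membered ring. A methyl group sits on N1, and the neighbouring C3 carries the carbonyl oxygen O4. Next to C3 stands C7, a second carbonyl carbon. C5 carries the methoxymethyl group and C6 carries a methyl group, with a double bond drawn between these two ring carbons.

Two bonds break, N1-C3 and C3-C7, and C3 leaves with O4 as carbon monoxide. On the right side of the arrow, N1-C6 rises to a double bond, C7-C5 rises to a double bond, C3-O4 rises to a triple bond and C5-C6 drops to a single bond.

The step drawn here, read from left to right, is a loss of carbon monoxide from a pyrrole-2,3-dione to an imidoylketene.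

Let us think about what the drawing invites. One would expect C3-C7 between its two carbonyl carbons to be the weakest link in the ring. The forecaster reasoned that the ring amide bond N1-C3 would be strong. The forecaster expected C3-C7 to stretch first and N1-C3 to let go only then. Such a path should show two stages through a single transition state. The forecaster pictured that transition state roughly midway along the path. The forecaster argued that breaking a ring amide bond and a carbon-carbon bond would set the height of the barrier.

Now we walk along the path. What follows is electronic energy at B3LYP-D3(BJ)/def2-SVP in the gas phase wherever nothing else is named, with each barrier counted from the minimum at the reactant end of the path. Bond orders are Wiberg bond orders in the IAO basis and charges are IAO charges.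

We put our finger on C3 and its two ring bonds: 2% into the stretch of the path in which the bonds change, the electronic energy at B3LYP-D3(BJ)/def2-SVP in the gas phase stands at 8.4 kcal/mol above the minimum at the reactant end of the path; N1-C3 is 1.41 Å long (bond order 1.08), C3-C7 is 1.72 Å long (0.78).

Where does the transition state lie? The transition state comes at 60% of the stretch of the path in which the bonds change. The blind forecast that the transition state would be central does not hold: judged by how far the bond changes have come at the transition state, 76% on average (under 40% early, over 60% late), the transition state is late; the per cent of the stretch says where it lies on the way, which is another measure.

How do N1-C3 and C3-C7 run against each other along the path? N1-C3 reaches half of its change at 40% of the stretch of the path in which the bonds change, and C3-C7 reaches half of its change at 40% of that stretch. The blind forecast that C3-C7 would change before N1-C3 along the path stays open: the calculation does not settle it.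

And the overall shape of the path? The forecast that the path would run in two stages holds: the path runs in two stages through a single transition state, with no minimum between them.

Next we ask how high the climb is. With the energies taken again on these geometries, the climb comes out as a barrier of 45.5 kcal/mol in electronic energy above the minimum at the reactant end of the path at ωB97M-V/def2-TZVP//B3LYP-D3(BJ)/def2-SVP in the gas phase. The path itself has a barrier of 48.5 kcal/mol in electronic energy above the minimum at the reactant end of the path at B3LYP-D3(BJ)/def2-SVP in the gas phase. The blind forecast of 33.0 kcal/mol for the barrier in electronic energy above the minimum at the reactant end of the path at B3LYP-D3(BJ)/def2-SVP in the gas phase lies 15.5 kcal/mol under the calculated value.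

We return to C3 and its bonds to N1 and C7: 99% into the stretch of the path in which the bonds change, the electronic energy at B3LYP-D3(BJ)/def2-SVP in the gas phase stands at 44.6 kcal/mol above the minimum at the reactant end of the path; N1-C3 is 2.50 Å long (bond order 0.12), C3-C7 is 2.87 Å long (0.02).

The point at 99% of that stretch is not the path's end: its energy stands 4.6 kcal/mol above the minimum at the product end of the path. The calculation gives a 40.0 kcal/mol reaction energy in electronic energy between the minima at the two ends of the path at B3LYP-D3(BJ)/def2-SVP in the gas phase. On the same geometries the more reliable ωB97M-V/def2-TZVP gives this step a reaction energy of +31.2 kcal/mol.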